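Six atoms make up the ring of `O=[S@:5]1[CH2:7][C:9](c2ccccn2)=[CH:3][CH2:4][O:8]1`: S5, C7, C9, C3, C4 and O8. Walk round it and trust nothing unchecked. S5 is a stereocentre, holds one oxygen outside the ring, and is bonded to C7 and O8. C7 is a methylene, joined to C9. C9 bears the pyridine ring, attached through the carbon next to the ring nitrogen, and is double-bonded to C3. C3 is joined to the methylene C4, and C4 to O8, which closes the ring back on S5.

Drawn out, the reaction is `O=[S@:5]1[CH2:7][C:9](c2ccccn2)=[CH:3][CH2:4][O:8]1>>O=[S:5]=[O:8].c1ccc([C:9](=[CH2:7])[CH:3]=[CH2:4])nc1`. As drawn, from left to right, this step is a retro-hetero-Diels-Alder loss of sulfur dioxide from a sultine to a diene.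

Compare the two sides bond by bond. C7-S5 breaks and C4-O8 breaks: two bonds break, and none is drawn as new between atoms that were apart. C7-C9 rises to a double bond, C3-C4 rises to a double bond, and C9-C3 drops to a single bond, which leaves four carbons in a chain with the pyridine ring still on C9. O8-S5 rises to a double bond, and S5 leaves with O8 and its other oxygen as sulfur dioxide. Six ring atoms, then, and every one of them has a bond that changes.

Numbers need their terms set down. Behind each number below stands a convention: the level is B3LYP-D3(BJ)/def2-SVP in the gas phase and the energies are given in electronic energy, unless something else is named; a barrier is counted from the minimum at the reactant end of the path. For the changing bonds, the bond orders are of Wiberg's kind, in the IAO basis. In the calculation the transition state is endo, with the reacting atoms in a ring of six. The path has a single stage.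

Begin with the two bonds that must break: how long are C7-S5 and C4-O8, and what order does each keep? 1% into the stretch of the path in which the bonds change, the electronic energy at B3LYP-D3(BJ)/def2-SVP in the gas phase stands at 4.9 kcal/mol above the minimum at the reactant end of the path; C7-S5 is 1.88 Å long (bond order 0.80), C4-O8 is 1.46 Å long (0.91).

Where does the transition state lie? The transition state comes at 49% of the stretch of the path in which the bonds change.

How high is it? The calculation finds a barrier in electronic energy above the minimum at the reactant end of the path at B3LYP-D3(BJ)/def2-SVP in the gas phase that comes to 20.8 kcal/mol. Beside it stands a barrier in electronic energy above the minimum at the reactant end of the path at ωB97M-V/def2-TZVP//B3LYP-D3(BJ)/def2-SVP in the gas phase that comes to 24.3 kcal/mol.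

How far have the bond changes come there? Judged by how far the bond changes have come at the transition state, 56% on average (under 40% early, over 60% late), the transition state is central; the per cent of the stretch says where it lies on the way, which is another measure.

Now look again at C7-S5 and C4-O8: how long are they at the last point taken here? 98% into the stretch of the path in which the bonds change, the electronic energy at B3LYP-D3(BJ)/def2-SVP in the gas phase stands at 12.6 kcal/mol above the minimum at the reactant end of the path; C7-S5 is 2.63 Å long (bond order 0.13), C4-O8 is 2.61 Å long (0.06). At 98% of that stretch the path is not yet at its end: the energy there lies 2.4 kcal/mol above the minimum at the product end of the path. The calculation gives a 10.2 kcal/mol reaction energy in electronic energy between the minima at the two ends of the path at B3LYP-D3(BJ)/def2-SVP in the gas phase.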